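Student: How far does the barrier of this step differ from one level of theory to the next?

Tutor: Let us start with the drawing and leave the numbers for a moment: `C[N-:7][N+:5]#[C:6]c1ccccc1.CS[C:8]#[CH:9]>>CS[c:8]1[c:6](-c2ccccc2)[n:5][n:7](C)[cH:9]1`. On the left-hand partner, C6 carries a phenyl group and N7 carries a methyl group. N5 stands between them with the formal positive charge, and N7 holds the formal negative charge. On the alkyne, C8 carries the methylthio group and C9 carries a hydrogen. C6-C8 forms, and N7-C9 forms. The product as drawn holds a five-membered ring with its two nitrogens side by side. The step drawn here, read from left to right, is a 1,3-dipolar cycloaddition of a nitrile imine to an alkyne.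

Two questions are open. How high is the barrier on the way to that ring, and what happens to the number when the level changes? The saddle point and the minima on both sides were optimised at B3LYP-D3(BJ)/def2-SVP, and every other level is a single point on those geometries. Unless something else is named, barriers are counted from the complex of the two partners and given in electronic energy, in the gas phase, at B3LYP-D3(BJ)/def2-SVP. For this cycloaddition, the geometry's own level gives a barrier that comes to 7.7 kcal/mol above the complex of the two partners, in electronic energy at B3LYP-D3(BJ)/def2-SVP in the gas phase. Beside it stands a reaction energy that comes to -105.0 kcal/mol between the minima at the two ends of the path, in electronic energy at B3LYP-D3(BJ)/def2-SVP in the gas phase.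

Let us begin with the dispersion term. With that term switched off, the calculation has a barrier that comes to 9.7 kcal/mol above the complex of the two partners, in electronic energy at B3LYP/def2-SVP//B3LYP-D3(BJ)/def2-SVP in the gas phase. The reaction energy that goes with it is a reaction energy that comes to -101.9 kcal/mol between the minima at the two ends of the path, in electronic energy at B3LYP/def2-SVP//B3LYP-D3(BJ)/def2-SVP in the gas phase. At B3LYP-D3(BJ)/def2-SVP, in electronic energy, the D3(BJ) dispersion term lowers the barrier, counted from the complex of the two partners, by 2.0 kcal/mol.

Now put the dispersion term back, keep the functional and change the basis set. This brings a barrier that comes to 8.7 kcal/mol above the complex of the two partners, in electronic energy at B3LYP-D3(BJ)/def2-TZVP//B3LYP-D3(BJ)/def2-SVP in the gas phase. The reaction energy here is a reaction energy that comes to -97.4 kcal/mol between the minima at the two ends of the path, in electronic energy at B3LYP-D3(BJ)/def2-TZVP//B3LYP-D3(BJ)/def2-SVP in the gas phase. From B3LYP-D3(BJ)/def2-SVP to B3LYP-D3(BJ)/def2-TZVP//B3LYP-D3(BJ)/def2-SVP the barrier, counted from the complex of the two partners, moves by 1.0 kcal/mol: the two values count as about the same; both barriers are in electronic energy in the gas phase.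

What happens with another functional? We go through the same two basis sets again. The first brings a barrier that comes to 6.7 kcal/mol above the complex of the two partners, in electronic energy at PBE0-D3(BJ)/def2-SVP//B3LYP-D3(BJ)/def2-SVP in the gas phase, and its reaction energy is a reaction energy that comes to -116.4 kcal/mol between the minima at the two ends of the path, in electronic energy at PBE0-D3(BJ)/def2-SVP//B3LYP-D3(BJ)/def2-SVP in the gas phase. From B3LYP-D3(BJ)/def2-SVP to PBE0-D3(BJ)/def2-SVP//B3LYP-D3(BJ)/def2-SVP the barrier, counted from the complex of the two partners, moves by 1.0 kcal/mol: the two values count as about the same; both barriers are in electronic energy in the gas phase. The second brings a barrier that comes to 7.5 kcal/mol above the complex of the two partners, in electronic energy at PBE0-D3(BJ)/def2-TZVP//B3LYP-D3(BJ)/def2-SVP in the gas phase, and its reaction energy is a reaction energy that comes to -109.9 kcal/mol between the minima at the two ends of the path, in electronic energy at PBE0-D3(BJ)/def2-TZVP//B3LYP-D3(BJ)/def2-SVP in the gas phase. From B3LYP-D3(BJ)/def2-SVP to PBE0-D3(BJ)/def2-TZVP//B3LYP-D3(BJ)/def2-SVP the barrier, counted from the complex of the two partners, moves by 0.2 kcal/mol: the two values count as about the same; both barriers are in electronic energy in the gas phase.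

One functional remains, and it comes with a single basis set. For the same saddle point it brings a barrier that comes to 9.9 kcal/mol above the complex of the two partners, in electronic energy at ωB97X-D/def2-SVP//B3LYP-D3(BJ)/def2-SVP in the gas phase. Its reaction energy is a reaction energy that comes to -114.6 kcal/mol between the minima at the two ends of the path, in electronic energy at ωB97X-D/def2-SVP//B3LYP-D3(BJ)/def2-SVP in the gas phase. From B3LYP-D3(BJ)/def2-SVP to ωB97X-D/def2-SVP//B3LYP-D3(BJ)/def2-SVP the barrier, counted from the complex of the two partners, rises by 2.2 kcal/mol; both barriers are in electronic energy in the gas phase.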